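Start with what sits on the reacting atoms in `CCC[C:1]#[N+:6][S-:7].CO[CH:5]=[CH2:4]>>CCC[C:1]1=[N:6][S:7][C@@H:5](OC)[CH2:4]1`. C1 carries a propyl group and is bonded to N6, which is bonded to the terminal sulfur S7. N6 has a formal positive charge and S7 a formal negative one. On the other molecule, C5 carries a methoxy group and C4 is a bare methylene end. Which bonds must change? Two bonds form, C1-C4 and S7-C5, while C1-N6 drops from a triple to a double bond and C4-C5 drops to a single bond. The product holds a five-membered ring.

The step drawn here, read from left to right, is a 1,3-dipolar cycloaddition of a nitrile sulfide to an alkene.

What would you predict from the drawing alone? One would expect the oxygen lone pair to make C4 the nucleophilic carbon. The forecaster reasoned that C1 should be the electrophilic end of the dipole. It argued that this match should lower the barrier. The forecaster thought that two new bonds still had to form from a linear dipole, and that this should keep the barrier above that of a perfectly matched closure. For the reaction energy, the forecaster reasoned that two pi bonds would give way to two single bonds. It judged that the weak carbon-sulfur bond should temper the release. It concluded that the poor stability of the nitrile sulfide should more than compensate.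

Now to the calculation. Energies are given in electronic energy at ωB97M-V/def2-TZVP//B3LYP-D3(BJ)/def2-SVP in the gas phase, unless something else is named, and a barrier is counted from the separated molecules.

How high is the climb? The calculation gives an 8.8 kcal/mol barrier in electronic energy above the separated molecules at ωB97M-V/def2-TZVP//B3LYP-D3(BJ)/def2-SVP in the gas phase.

The blind forecast of 12.0 kcal/mol for the barrier in electronic energy above the separated molecules at ωB97M-V/def2-TZVP//B3LYP-D3(BJ)/def2-SVP in the gas phase lies 3.2 kcal/mol over the calculated value.

Now change the kind of energy. With zero-point energy included, you read a 9.4 kcal/mol barrier in electronic energy with zero-point energy above the separated molecules at ωB97M-V/def2-TZVP//B3LYP-D3(BJ)/def2-SVP in the gas phase. Enthalpy gives a 9.1 kcal/mol barrier in enthalpy above the separated molecules at ωB97M-V/def2-TZVP//B3LYP-D3(BJ)/def2-SVP in the gas phase. Next comes the free energy, with a 21.4 kcal/mol barrier in free energy (harmonic, 1 atm) above the separated molecules at ωB97M-V/def2-TZVP//B3LYP-D3(BJ)/def2-SVP in the gas phase.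

What about the soft vibrations? The treatment of low modes after Grimme gives each vibration an entropy between that of a harmonic oscillator and that of a free rotor, closer to the rotor the softer the vibration, while zero-point energy and enthalpy stay harmonic. Treated that way, you get a 22.0 kcal/mol barrier in free energy (low modes after Grimme, 1 atm) above the separated molecules at ωB97M-V/def2-TZVP//B3LYP-D3(BJ)/def2-SVP in the gas phase. Turn to the standard state and you find a 19.5 kcal/mol barrier in free energy (harmonic, 1 M) above the separated molecules at ωB97M-V/def2-TZVP//B3LYP-D3(BJ)/def2-SVP in the gas phase and, with the Grimme treatment, a 20.1 kcal/mol barrier in free energy (low modes after Grimme, 1 M) above the separated molecules at ωB97M-V/def2-TZVP//B3LYP-D3(BJ)/def2-SVP in the gas phase.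

From where do you count? So far every number has started from the separated molecules. The complex of the two partners is a zero of its own, and there you find a 15.1 kcal/mol barrier in electronic energy above the complex of the two partners at ωB97M-V/def2-TZVP//B3LYP-D3(BJ)/def2-SVP in the gas phase. That same zero gives a 16.0 kcal/mol barrier in free energy (low modes after Grimme, 1 atm) above the complex of the two partners at ωB97M-V/def2-TZVP//B3LYP-D3(BJ)/def2-SVP in the gas phase.

Where does the step lead?

The path ends with a reaction energy of -42.4 kcal/mol in electronic energy between the minima at the two ends of the path at ωB97M-V/def2-TZVP//B3LYP-D3(BJ)/def2-SVP in the gas phase. The same path shows a reaction energy of -34.0 kcal/mol in electronic energy between the minima at the two ends of the path at B3LYP-D3(BJ)/def2-SVP in the gas phase. The separate molecules show a reaction energy of -49.1 kcal/mol in electronic energy between the separate, relaxed molecules of the two sides at ωB97M-V/def2-TZVP//B3LYP-D3(BJ)/def2-SVP in the gas phase.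

The blind forecast of -50.0 kcal/mol for the reaction energy in electronic energy between the separate, relaxed molecules of the two sides at ωB97M-V/def2-TZVP//B3LYP-D3(BJ)/def2-SVP in the gas phase lies 0.9 kcal/mol under the calculated value and counts as a hit.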